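The forecaster thought at once of a dipolar cycloaddition in which the hydrogen molecule stands in for the usual two-carbon partner. The drawn structures are simple enough. Partner A is `C[C-:1]=[N+:8]=[CH:4]C`, which bears C1, C4 and N8, and partner B is `[H][H]`, which bears Ha and Hb. In partner A a carbon with a formal negative charge, C1, and a carbon that carries one hydrogen, C4, flank a nitrogen with a formal positive charge, N8, and each of the two carbons bears a methyl group. The product is the neutral imine `C/[CH:1]=[N:8]/[CH2:4]C`. To get there, C1-Hb forms, C4-Ha forms and Hb-Ha breaks, all in the same step.

The forecaster reasoned that the filled frontier orbital of the ylide would be large on both carbon ends and that the hydrogen molecule would offer its empty antibonding orbital to it. It thought that hydrogen would be a poor partner because its bond is strong and without polarity, so that the barrier should not vanish. The forecaster argued that turning a charge-separated species into a neutral imine should release a good deal of energy, and that this should pull the transition state down. From the same driving force it expected an early transition state, with both new bonds to carbon still long and with Hb-Ha expected to be far from broken. The forecaster judged the two carbon ends to be unequal. C1 was expected to be the carbanion-like end and to engage Hb first, while C4 was expected to receive Ha later in a hydride-like transfer. The forecaster concluded that C1-Hb should be the shorter of the two new contacts at the transition state.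

Now to the optimised saddle point, beginning with its geometry. On the side of the formally negative carbon the structure has C1-Hb measuring 1.75 Å at the transition state; the forecast of 1.45 Å for C1-Hb was 0.30 Å too short. At the other carbon end the calculation finds C4-Ha measuring 1.82 Å. For this contact, the forecast of 1.65 Å for C4-Ha was 0.17 Å too short. Set side by side, C1-Hb at the transition state, 1.75 Å, is shorter than C4-Ha, 1.82 Å. The bond inside partner B goes from Hb-Ha measuring 0.76 Å at the reactant end of the path to Hb-Ha measuring 0.90 Å at the transition state. The vibration that carries the system over the top has a single imaginary frequency of 724i cm-1.

Lengths say one thing about how far a bond has come, and bond orders say it in another way. For what follows, bond orders are Wiberg bond orders in the IAO basis and charges are IAO charges, at B3LYP-D3(BJ)/def2-SVP. The two new bonds appear as C1-Hb with a bond order of 0.27 at the transition state and C4-Ha with a bond order of 0.25, and the bond that is being given up appears as Hb-Ha with a bond order of 0.67. On average the three forming and breaking bonds stand at 29% of their change in bond order. C1-Hb, C4-Ha and Hb-Ha are about equally far along at the transition state, and along the path the bonds change in one stage. On where the saddle point lies along the way, the blind forecast that the transition state would be early holds: the saddle point is early.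

What remains is the height of the climb. A word on bookkeeping comes before any energy: barriers are counted from the separated molecules; unless something else is named they are given in electronic energy, in the gas phase, at ωB97M-V/def2-TZVP//B3LYP-D3(BJ)/def2-SVP. It helps to split the climb into what each molecule pays to reach its shape at the saddle point and what the two get back from each other. At the level of the geometry, the 21.9 kcal/mol of electronic energy to distort partner A, the 5.7 kcal/mol of electronic energy to distort partner B and the electronic interaction energy of -15.4 kcal/mol between them add up to the barrier of 12.2 kcal/mol in electronic energy above the separated molecules at B3LYP-D3(BJ)/def2-SVP in the gas phase. Of the two costs, the electronic distortion energy of partner B at B3LYP-D3(BJ)/def2-SVP in the gas phase, 5.7 kcal/mol, is smaller than that of partner A, 21.9 kcal/mol. With the energies then taken at the text's own convention, the same structures show a barrier of 14.4 kcal/mol in electronic energy above the separated molecules at ωB97M-V/def2-TZVP//B3LYP-D3(BJ)/def2-SVP in the gas phase. The blind forecast of 18.0 kcal/mol for the barrier in electronic energy above the separated molecules at ωB97M-V/def2-TZVP//B3LYP-D3(BJ)/def2-SVP in the gas phase was 3.6 kcal/mol too high.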